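How high is the barrier on this palladium step? Here is the step, from start to end: `[Pd:6]([CH2:3][CH2:1]c1c(OCCCCCC2CCCCC2)oc(c2c1cccc2)=O)([Br:5])<-[P:4](C)(c1ccccc1)C>>[PdH:6]<-1(<-[CH2:3]=[CH:1]1c1c2ccccc2c(=O)oc1OCCCCCC1CCCCC1)(<-[P:4](C)(c1ccccc1)C)[Br:5]` What happens here is the loss of a beta hydrogen from a palladium alkyl to the metal. Arrows in the drawing mark ligand atoms that lend electrons to the metal, and neighbouring carbons with arrows are held side-on as one unit. Behind energies and geometries stands a neural network potential named OrbMol v2. Read what sits on the metal before anything else. The ligands on Pd6 at the start include dimethylphenylphosphine and bromide. The alkyl group is joined to Pd6 through C3, and C3 is bonded to C1. C1 carries a fused ring system, a benzene ring joined to a lactone ring, and the lactone ring carries an ether oxygen with a chain of methylene groups that ends in a cyclohexyl ring. At the start H1 and C1 are held by Pd6 in an agostic contact that is not drawn. In the drawing Pd6-H1 forms while C1-H1 breaks; C1 joins Pd6 as part of the bound alkene. Keep your eye on C1, C3 and H1, those atoms do the work, and the fused rings and the chain stay untouched from start to end.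

The forecaster had the structures, the kind of step and a remark on the starting form, and no number, and reasoned that the start was already an agostic complex, with C1-H1 leaning on Pd6 and stretched, so little work remained and the barrier had to be small, far below that of an unassisted bond cleavage. It thought bromide, opposite the agostic site, helped, since the new hydride liked to lie across from a weak donor. The phosphine, staying opposite C3, looked less comfortable: as a strong donor it loosened Pd6-C3, which eased the turn of the alkyl into an alkene end, but it also held the product alkene less firmly. The new alkene was taken to gain a little from the electron-rich ring on C1, though that ring had to twist, and the chain was judged a spectator. Since the agostic start looked well stabilised and a hydride alkene complex on neutral palladium tends to sit slightly uphill, the forecaster called the step mildly uphill overall. It also pictured a late saddle, with Pd6-H1 almost a full hydride bond and C1-H1 well stretched.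

Now the calculation. OrbMol v2 imitates ωB97M-V/def2-TZVPD, and a small network trained at this level on similar steps corrected the electronic energies. Zero-point energy is not part of the electronic energies, while a hydrogen moves in this step. Barriers start from the first minimum, in gas-phase electronic energy. The step climbs to a saddle point 1.4 kcal/mol above the start. A single starting conformer stands behind the barrier. For the barrier the forecast was 5.5 kcal/mol, 4.1 kcal/mol too high. The step ends 3.5 kcal/mol below its start. For the end minus the start the guess came to 3.0 kcal/mol, 6.5 kcal/mol too high. In one direction, forward or back, the barrier is near the error of the method.

That settles the energies, and the geometry comes next, read at the same points along the step. C1-H1 passes from 1.23 Å in the starting form to 1.65 Å at the top of the barrier. On C1-H1 at the saddle the forecaster named 1.45 Å, which is 0.20 Å too short. Pd6-H1 runs from 1.57 Å at the top of the barrier to 1.53 Å in the final form. The forecast of 1.62 Å for Pd6-H1 in the transition structure was 0.05 Å too long. The carbons follow along the path. Pd6-C1 moves from 2.32 Å in the starting form to 2.29 Å at the top of the barrier. In the starting form Pd6-C3 is 2.01 Å, at the top of the barrier 2.12 Å, in the final form 2.29 Å. C3-C1 is 1.48 Å in the starting form, 1.41 Å at the top of the barrier and 1.36 Å in the final form. The spectator ligands stay on the metal throughout. At the top of the barrier Pd6-P4 measures 2.30 Å; it is 2.35 Å in the starting form and 2.24 Å in the final form. Pd6-Br5 comes to 2.51 Å at the top of the barrier, against 2.46 Å in the starting form and 2.56 Å in the final form. At the top of the barrier the angle P4-Pd6-H1 is 97°, in the final form 83°. On Pd6, C3 lies opposite P4 at the start and the former H1 opposite Br5 at the end, and no rearranged form was calculated. One last caution belongs in this note for the wider picture. Just this step of the cycle was computed.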